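The phenyl member: `C/[N+:8]([CH2-:3])=[CH:6]\c1ccccc1.[CH:9]#[CH:4]>>C[N:8]1[CH2:3][CH:4]=[CH:9][C@@H:6]1c1ccccc1`. The acetyl member: `C/[N+:8]([CH2-:3])=[CH:6]\[C:1](C)=O.[CH:9]#[CH:4]>>C[N:8]1[CH2:3][CH:4]=[CH:9][C@H:6]1[C:1](C)=O`. The pair shown is made of two reactions of a single class: from left to right as drawn, a 1,3-dipolar cycloaddition of an azomethine ylide to an alkyne each time.

Both members start from the same alkyne and the same ylide frame. On the left-hand side of each stand two molecules: the alkyne, with its triple bond C9-C4, and the ylide. In the ylide, C3 is a methylene carbon with a negative charge, N8 carries a positive charge and a methyl group, and C6 is double-bonded to N8. On the right-hand side of each stands one neutral molecule, with a ring of five atoms: N8, C3, C4, C9 and C6. Two bonds form, C6-C9 and C3-C4, and no bond breaks. C9-C4 is triple on the left and double on the right. The bond between C6 and N8 is double on the left and single on the right. The two formal charges are gone. The one group that changes from member to member sits on C6, an atom whose bonds change. In the phenyl member it is a phenyl ring, and in the acetyl member it is an acetyl group, joined to C6 through its carbonyl carbon C1. On the left that group stands on the carbon double-bonded to N8; on the right it stands on the ring carbon bonded to both N8 and C9.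

For both members the reaction energy is taken between the separate, relaxed molecules of the two sides, right-hand side less left-hand side; the same structures, those optimised in the gas phase, are used in both media; the reaction energies compared are electronic ones, from the single level B3LYP-D3(BJ)/def2-SVP; reaction energies are ranked with their signs, the more negative being the lower, and not ranked at 1.0 kcal/mol or less apart. In the gas phase the reaction energy of the phenyl member is -85.1 kcal/mol and that of the acetyl member -72.3 kcal/mol; the phenyl member's reaction energy is the lower of the two, by 12.8 kcal/mol. In a conductor-like polarizable continuum model of toluene, -82.4 kcal/mol is computed as the reaction energy of the phenyl member, -69.4 kcal/mol as that of the acetyl member: a difference of 13.0 kcal/mol, and the phenyl member lies lower. The difference, the acetyl member's reaction energy less the phenyl member's, is what a formal exchange would cost or give: the acetyl member's reaction forwards together with the phenyl member's backwards. The phenyl member's reaction energy shifts by +2.7 kcal/mol between the gas phase and the conductor-like model of toluene; the acetyl member's shifts by +2.9 kcal/mol; the difference between the two changes by 0.2 kcal/mol, from +12.8 kcal/mol to +13.0 kcal/mol. Within the class (545 counted pairs from 374 reactions), a reaction energy shifts by 2.3 kcal/mol in the median, a difference by 0.4 kcal/mol (sizes only); eight in ten differences change by 0.8 kcal/mol at most; for the 468 pairs that can be ranked in the gas phase, the ranking in the conductor-like model of toluene is the same in 462, reversed in none and too close to call in 6; this pair is part of that count. Given a further pair from this class, no correction is applied: the difference in the gas phase is taken over in the conductor-like model of toluene, and eight times out of ten that misses by 0.8 kcal/mol or less; the lower member stays the lower in 462 of 468 pairs that can be ranked; single reaction energies are shifted at least twice as much, 2.3 kcal/mol against 0.4 kcal/mol in the median; whether the continuum model is right in itself, these counts do not say. Held against that rule, this pair's difference changes by 0.2 kcal/mol, within the rule's 0.8 kcal/mol; the phenyl member stays the lower member, in the gas phase and in the conductor-like model of toluene.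

How often such an estimate holds was counted on some computed cases of the class; for further cases it may hold less often.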